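The tert-butyl member is drawn as `CC(C)(C)[C:4]1=[CH:2][CH2:1]O[CH2:9]1>>CC(C)(C)[c:4]1[cH:2][cH:1]o[cH:9]1.[H][H]`, the chloro member as `Cl[C:4]1=[CH:2][CH2:1]O[CH2:9]1>>Cl[c:4]1[cH:2][cH:1]o[cH:9]1.[H][H]`.

Read from left to right, both reactions drawn here are of one class: each is a loss of dihydrogen from a five-membered ring (a 1,4-elimination across the ring).

Both members share one ring and one set of reacting atoms. Each reactant is a dihydrofuran: a five-membered ring of oxygen and the four carbons C1, C2, C4 and C9, with C1 and C9 both bonded to the oxygen and each giving up one hydrogen. In both members, the H1-C1 bond and the C9-H9 bond break, and H1-H9 forms. Within the ring, C1-C2 rises to a double bond, C4-C9 rises to a double bond, and C2-C4 drops to a single bond. The one group that differs stands on C4: a tert-butyl group in the tert-butyl member, a chlorine atom in the chloro member. C4 bears no departing hydrogen; it is bonded directly to C9 and lies two bonds from C1, through C2. The products are dihydrogen and a furan that keeps its group on C4.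

The two barriers have the same kind of zero: the reactant at its lowest located minimum; no structure is optimised anew in the solvent model: the geometries are the gas-phase ones; no lower barrier is named where the two lie within 1.0 kcal/mol; electronic energy and the level B3LYP-D3(BJ)/def2-SVP apply to every barrier here.

In the gas phase, the tert-butyl member has a barrier of 51.1 kcal/mol and the chloro member one of 52.6 kcal/mol; the tert-butyl member's is the lower by 1.5 kcal/mol.

In a conductor-like polarizable continuum model of toluene one finds a barrier of 51.1 kcal/mol for the tert-butyl member and of 52.7 kcal/mol for the chloro member; the tert-butyl member's is the lower by 1.6 kcal/mol.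

The change from the gas phase to the conductor-like model of toluene moves the tert-butyl member's barrier by 0.0 kcal/mol and the chloro member's by +0.1 kcal/mol; with its sign, as the chloro member's barrier less the tert-butyl member's, the gap reads +1.5 kcal/mol and then +1.6 kcal/mol: a move of 0.1 kcal/mol.

With 245 pairs of 213 reactions of this class counted, the same change of medium moves a barrier by 0.3 kcal/mol in the median and a pair's gap by 0.1 kcal/mol, sizes without sign; eight of ten gaps move by 0.1 kcal/mol or less; where the gap is called in the gas phase, in 72 pairs, the order holds in the conductor-like model of toluene in 64, turns in none and is too close to call in 8; this pair is one of those counted.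

When a further pair of the class is taken up, the gap in the gas phase stands for the gap in the conductor-like model of toluene, give or take 0.1 kcal/mol in eight cases of ten; the barriers themselves move at least twice as far: 0.3 kcal/mol in the median against 0.1 kcal/mol; what is counted is what the change of medium does to a pair's gap, not the error of the continuum model.

This pair's gap moves by 0.1 kcal/mol, within the allowance of 0.1 kcal/mol; the pair's order holds: the tert-butyl member has the lower barrier in the gas phase and in the conductor-like model of toluene.

How often such an estimate holds was counted on some computed cases of the class; for further cases it may hold less often.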